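Nothing is taken on trust here; each claim waits for its number. Begin with the reactant as drawn, `C=[C:8]([CH:4]=O)/[C:5](N)=[CH:9]/O`, with every bond still in its place. C8 carries a terminal methylene group, the aldehyde carbon C4, and C5. C5 bears the amino group and is doubly bonded to C9, which holds the hydroxyl group. The product is `C=[C:8]=[C:5](N)[C@@H:9](O)[CH:4]=O`. Comparing the two drawings, the aldehyde group has moved from one carbon to another: C8-C4 breaks and C9-C4 forms. C5-C8 rises to a double bond, giving an allene with the methylene end, and C5-C9 drops to a single bond. C4, C8, C5 and C9 are the reacting atoms, and they make a ring of four atoms at the transition state.

What has to be known? How high is the energy while the aldehyde carbon travels? Where on the way does the transition state lie? How do the two bonds to C4 stand at each point? Is there a resting place in between?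

Two conventions come before any number. For the energies, the level is B3LYP-D3(BJ)/def2-SVP in the gas phase and the energies are given in electronic energy, unless something else is named; a barrier is counted from the minimum at the reactant end of the path. For the bonding, bond orders are Wiberg bond orders in the IAO basis and charges are IAO charges.

On the question of a resting place, the path runs in one stage.

Now walk from the reactant end and look at C4 and its two partners. The calculation finds that at 25% of the stretch of the path in which the bonds change the electronic energy at B3LYP-D3(BJ)/def2-SVP in the gas phase is 20.7 kcal/mol above the minimum at the reactant end of the path, with C9-C4 at 2.46 Å (bond order 0.08), C8-C4 at 1.51 Å (0.95).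

The next thing to watch is the distance from C4 to C9, and what C4 still holds of its old partner. Moving on, at 49% of that stretch the energy is 38.6 kcal/mol, with C9-C4 at 2.11 Å (bond order 0.22), C8-C4 at 1.54 Å (0.93).

A sceptic now asks where each of the two bonds passes the midpoint of its own change. According to the calculation, C9-C4 reaches half of its change at 61% of the stretch of the path in which the bonds change, and C8-C4 reaches half of its change at 74% of that stretch.

Where is the top of the path? In the calculation, the transition state lies at 70% of that stretch. By another measure, judged by how far the bond changes have come, the transition state is central. As for the two bonds to C4 there, at the transition state, C9-C4 is further along than C8-C4.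

Just beyond the top, the same two distances deserve another look. The calculation shows that at 75% of the stretch of the path in which the bonds change the electronic energy at B3LYP-D3(BJ)/def2-SVP in the gas phase is 56.4 kcal/mol above the minimum at the reactant end of the path, with C9-C4 at 1.65 Å (bond order 0.80), C8-C4 at 1.86 Å (0.49).

And near the product end, what is left of the old bond? There, at 98% of that stretch the energy is 32.8 kcal/mol, with C9-C4 at 1.55 Å (bond order 0.92), C8-C4 at 2.38 Å (0.09).

What remains is the height of the top itself. For the path as followed, the calculation gives a barrier in electronic energy above the minimum at the reactant end of the path at B3LYP-D3(BJ)/def2-SVP in the gas phase that comes to 58.5 kcal/mol. Does a second functional on the same geometries tell something else? It gives a barrier in electronic energy above the minimum at the reactant end of the path at ωB97M-V/def2-TZVP//B3LYP-D3(BJ)/def2-SVP in the gas phase that comes to 58.2 kcal/mol.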